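At the reactant end of the path, before any bond has started to change, two separate molecules are present, and the step as drawn is `CC1(C)CC(=O)[N-:4][N+:1]1=[CH2:6].C[CH:9]=[O:5]>>CC1(C)CC(=O)[N:4]2[N:1]1[CH2:6][O:5][C@@H:9]2C`. One partner is a five-membered ring. In it, N1 carries a formal positive charge and a double bond to the methylene carbon C6, while its neighbour N4 carries a formal negative charge and is bonded to the ring carbonyl carbon. The ring continues through a methylene group to a carbon with two methyl groups, and that carbon closes back onto N1. The other partner is acetaldehyde, with a double bond between C9 and O5; C9 bears a methyl group and a hydrogen.

The step drawn here, read from left to right, is a 1,3-dipolar cycloaddition of an azomethine imine to a carbonyl group.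

Reading the two sides against each other, C6-O5 forms and N4-C9 forms, C6-N1 drops to a single bond, and O5-C9 drops to a single bond. The formal charges on N1 and N4 are absent on the right-hand side. There C9 carries O5, N4, its methyl group and a hydrogen. The product holds two five-membered rings that share a nitrogen-nitrogen bond. The path treated here passes through the exo transition state. The drawings leave open where that transition state lies and how high the barrier is.

Throughout, energies are given in electronic energy at B3LYP-D3(BJ)/def2-SVP in the gas phase and a barrier is counted from the complex of the two partners, unless something else is named. In the same way, bond orders are Wiberg bond orders in the IAO basis.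

Take the pairs C6 and O5, N4 and C9: the point at 2% of the stretch of the path in which the bonds change has an electronic energy at B3LYP-D3(BJ)/def2-SVP in the gas phase of 1.9 kcal/mol above the complex of the two partners, with 2.69 Å for C6-O5 (bond order 0.04), 2.46 Å for N4-C9 (0.09). The path has a single stage.

Where does the transition state lie? The transition state lies at 60% of the stretch of the path in which the bonds change.

What do C6-O5 and N4-C9 show at that point? The point at 60% of the stretch of the path in which the bonds change has an electronic energy at B3LYP-D3(BJ)/def2-SVP in the gas phase of 12.5 kcal/mol above the complex of the two partners, with 2.01 Å for C6-O5 (bond order 0.34), 1.89 Å for N4-C9 (0.50).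

How high does the path go? The calculation has a 12.5 kcal/mol barrier above the complex of the two partners, in electronic energy at B3LYP-D3(BJ)/def2-SVP in the gas phase, with a 12.0 kcal/mol barrier above the complex of the two partners, in electronic energy at ωB97M-V/def2-TZVP//B3LYP-D3(BJ)/def2-SVP in the gas phase beside it.

How far have the two forming bonds changed at the transition state? The two forming bonds have made 44% of their change in bond order at the transition state, on average: by that measure (under 40% early, over 60% late) it is central; where it lies on the way, in per cent of the stretch, is another measure.

Past the transition state, for the same atoms C6, O5, N4 and C9, the point at 96% of the stretch of the path in which the bonds change has an electronic energy at B3LYP-D3(BJ)/def2-SVP in the gas phase of 8.5 kcal/mol below the complex of the two partners, with 1.51 Å for C6-O5 (bond order 0.86), 1.56 Å for N4-C9 (0.88).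

From the point at 96% of that stretch the energy has 5.4 kcal/mol yet to fall to the minimum at the product end of the path. The step as a whole comes out with a reaction energy of -13.9 kcal/mol between the minima at the two ends of the path, in electronic energy at B3LYP-D3(BJ)/def2-SVP in the gas phase.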